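Side by side stand `C[O:5][C:6](=[O:3])[C:13](N)=[CH2:14]>>C[O:5][CH2:14][C:13](N)=[C:6]=[O:3]`, the first reaction, and `C[CH:8]1[C:10](=[O:1])CC(O)/[C:12]1=[N:9]/[H]>>C/[CH:8]=[C:10](/CC(O)[C:12]#[N:9])[OH:1]`, the second reaction. Once free energy is counted, how far apart lie the barriers of the methoxy shift from an ester carbon to a methylene end and of the opening of an imino ketone ring to a hydroxy nitrile, and which of the two is the higher?

The reactant of the first reaction, `[CH2:14]=[C:13](N)[C:6](=[O:3])[O:5]C`, is the methyl ester of an acrylic acid with an amino group on the carbon next to the carbonyl. C6 is the carbonyl carbon of the ester group, doubly bonded to O3 and singly bonded to the methoxy oxygen O5, which keeps its methyl group from start to finish. Next to C6 stands C13, which carries the amino group and a double bond to the methylene end C14. What changes is the place of the methoxy group. C14-O5 forms and O5-C6 breaks, which carries the methoxy group from the carbonyl carbon to the methylene end. In the same step C14-C13 drops to a single bond and C13-C6 rises to a double bond. C6-O3 is drawn double on both sides. At the transition state the four atoms O5, C6, C13 and C14 form a ring, and C6-O3 lies outside it. The product, `C[O:5][CH2:14][C:13](N)=[C:6]=[O:3]`, is a ketene: C13 holds the amino group, a methoxymethyl group and a double bond to C6, and C6 is doubly bonded to both C13 and O3. New at the end are the cumulated carbon-carbon-oxygen unit and the ether link at C14; gone are the ester group and the terminal alkene.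

The reactant of the second reaction, `[H]/[N:9]=[C:12]1/C(O)C[C:10](=[O:1])[CH:8]1C`, is a five-membered carbocycle. Going round the ring from C8, one meets the ketone carbon C10, doubly bonded to O1, then a methylene carbon, then a carbon bearing a hydroxyl group, and then C12, which is bonded back to C8 and carries the imine double bond to N9. C8 bears a methyl group and one hydrogen, and N9 bears the hydrogen H9. The ketone carbon and the imine carbon are both neighbours of C8. C8-C12 breaks, which opens the ring. N9-H9 breaks and O1-H9 forms, which moves H9 from the nitrogen to the carbonyl oxygen. In the same step C10-C8 rises to a double bond and C10-O1 drops to a single bond, while C12-N9 ends as the triple bond of a cyano group. At the transition state the reacting atoms form a ring of six atoms: H9, N9, C12, C8, C10 and O1. The product, `C/[CH:8]=[C:10](\[OH:1])CC(O)[C:12]#[N:9]`, is an open chain: a methyl group on C8, the enol double bond from C8 to C10, a hydroxyl group on C10, a methylene carbon, the carbon with the hydroxyl group of the reactant, and the cyano group at the other end.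

The two drawings share a carbonyl group and a nitrogen atom in each reactant, and each ends with an open chain. They part in much else. The first reaction starts from an open chain and the second from a ring. The first carries a group of heavy atoms from one carbon to another; the second moves a hydrogen between two heteroatoms and cuts a carbon-carbon bond. The amino nitrogen of the first reaction keeps its hydrogens, and N9 of the second reaction gives up H9. Bonds to hydrogen sit, in the first reaction, on the methyl group, the amino group and the methylene end; in the second, on the methyl group, C8, the ring methylene, the carbon bearing the hydroxyl group, the hydroxyl oxygen and N9. Among the contrasts that the two drawings hold, one or more of the bonds that form or break in the second reaction end at a hydrogen atom, in the first reaction none does; both start from one molecule and end as one; the two are paired because their electronic barriers lie within 5.0 kcal/mol, their heavy atoms within three, they share no molecule and are not of one class.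

The level is ωB97M-V/def2-TZVP on geometries from B3LYP-D3(BJ)/def2-SVP in the gas phase throughout; each barrier is counted from the minimum at the reactant end of the path. Zero-point and thermal terms come from a frequency calculation at B3LYP-D3(BJ)/def2-SVP, at 298.15 K. The barrier of the first reaction, kind by kind, in kcal/mol: 76.9 (electronic energy), 74.7 (with zero-point energy), 74.6 (enthalpy), 74.8 (free energy, harmonic, 1 atm), 74.7 (free energy, low modes after Grimme, 1 M). The second reaction's barrier in kcal/mol: electronic energy 76.2; with zero-point energy 72.2; enthalpy 72.3; free energy (harmonic, 1 atm) 71.8; free energy (low modes after Grimme, 1 M) 72.0. A move of the standard state from 1 atm to 1 M changes neither free-energy barrier: one species goes in and one saddle point comes out in each reaction. What is left of the last step once the standard state is set aside, -0.1 in the first reaction and +0.2 kcal/mol in the second, is the low modes' treatment after Grimme.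

The two barriers, within 1.0 kcal/mol of each other in electronic energy, lie 2.7 kcal/mol apart in free energy (low modes after Grimme, 1 M), the first reaction's the higher. Zero-point energy gives +1.8, the step to enthalpy -0.2, the step to free energy +0.7 and the last step -0.3 kcal/mol to the first reaction's barrier less the second's: in sum +2.0 kcal/mol, from +0.7 kcal/mol in electronic energy to +2.7 kcal/mol in free energy (low modes after Grimme, 1 M); a plus raises the first reaction's barrier against the second's. The largest of the four parts is that of zero-point energy; in 74 of every 100 pairs of this kind (a hydrogen at the changing bonds in one reaction alone; both from one molecule to one) chosen as this one is, computed alike, in which one step leads at all, the same step leads. With zero-point energy the second reaction's barrier changes by -4.0 and the first reaction's by -2.2 kcal/mol: the lower step is the second reaction's.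

In the second reaction as drawn, N9-H9 is the bond that breaks at the imine end of the ring, on the nitrogen attached to C12. Counted off the drawings, the first reaction has seven bonds to hydrogen at its start and the second nine. The first reaction has seven modes above 2,500 cm-1 in the reactant and seven at the saddle point; the second has nine and eight; in both the first count equals the number of bonds to hydrogen atoms; in the second reaction one bond to hydrogen breaks, N9-H9, and one such mode is missing at the saddle point; in the first reaction none breaks and none is missing. The first reaction's zero-point step has -0.9 from the modes above 2,500 cm-1 and -1.3 kcal/mol from all other modes together, the second's -4.3 and +0.3 kcal/mol: the part of the modes above 2,500 cm-1 is the lower in the second reaction. As in 79 of 100 pairs of this kind, the reaction with a hydrogen among the atoms whose bonds form or break has the lower zero-point step; this share is counted over all pairs of the kind, and asks only which zero-point step is the lower. The modes above 2,500 cm-1 are the stretches of the bonds to hydrogen; in the second reaction the hydrogen whose bond breaks has no such stretch at the saddle point, and that stretch's zero-point energy comes off the barrier; all other modes together close again 1.6 kcal/mol of the gap of 3.4 kcal/mol that the modes above 2,500 cm-1 put between the two zero-point steps.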